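`F[B-:9](F)([CH2:1][CH:2]=[CH2:4])[N+:8](Cc1cccnc1)=[CH2:3]`

Two fluorine atoms sit on the boron B9 of the molecule on the left, and a pyridylmethyl group sits on the neighbouring nitrogen N8, in the reaction as drawn: `F[B-:9](F)([CH2:1][CH:2]=[CH2:4])[N+:8](Cc1cccnc1)=[CH2:3]>>F[B:9](F)[N:8](Cc1cccnc1)[CH2:3][CH2:4][CH:2]=[CH2:1]`.

As drawn, from left to right, this step is a transfer of the allyl group from boron to the imine carbon within the adduct of an allylborane with an imine, over a ring of six, giving an aminoborane.

The left side is one molecule, in which B9 bears a formal negative charge and N8 a formal positive charge, and these two atoms are directly bonded. The allyl group is attached through C1, a methylene carbon; C2 is its middle carbon, and C4 is the terminal methylene joined to C2 by the double bond. C3 is a methylene end as well, joined to N8 by the double bond of the imine unit. The right side is also one molecule, and it carries no formal charges. The new bond is C4-C3. C4 and C1 are the two ends of the allyl unit, and the end that bonds to C3 is the one that has no bond to boron on the left. The bond that is lost is C1-B9, and boron, four-coordinate on the left, is three-coordinate on the right. C4-C2 drops to a single bond, C2-C1 rises to a double bond, and N8-C3 drops to a single bond. On the right, C3, C4, C2 and C1 run in that sequence as an unbranched chain from N8, and C1 is the methylene end of that chain.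

A reaction energy here is the product side's energy less the reactant side's, taken between the reactant and the product, each at its lowest located minimum; the class is one in which one molecule becomes another; geometries, harmonic frequencies and energies are all computed at B3LYP-D3(BJ)/def2-SVP in the gas phase. The electronic reaction energy of this step, -24.7 kcal/mol, becomes -22.9 kcal/mol with zero-point energy: the correction amounts to +1.8 kcal/mol. The correction is a change in zero-point energy, the energy that every vibration keeps even at absolute zero: as many molecules leave as entered, and what changes is how stiff the vibrations are. Taking every class together, over 17,607 computed steps in which one molecule becomes another, none larger than 26 non-hydrogen atoms, 0.0 kcal/mol is the median correction, and from -0.9 kcal/mol to +1.9 kcal/mol lie four in five; where no class is known, the rule by the count of molecules adds nothing to the electronic reaction energy; keep a margin of 1.9 kcal/mol. The 192 steps counted for this class have their median correction at +1.8 kcal/mol, and four in five of the corrections lie between +1.5 kcal/mol and +2.1 kcal/mol; this step's own correction lies inside that range. Knowing the class sharpens the estimate: add 1.8 kcal/mol to the electronic reaction energy of a further step to reach the one with zero-point energy, margin 0.3 kcal/mol, that range's farthest reach from its median, which covers at least four in five of the counted steps; a margin here is on the correction alone, not on the reaction energy's own accuracy. Here the rule by the count of molecules leaves -24.7 kcal/mol as it stands, and the calculation gives -22.9 kcal/mol: a gap of 1.8 kcal/mol, inside that rule's margin of 1.9 kcal/mol. With the class's median, -24.7 kcal/mol plus 1.8 kcal/mol, the estimate for this step, -22.9 kcal/mol, meets the computed value to the tenth; the nearer estimate is the class's.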